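`Fc1cc(F)cc(C2([S@@H+:8][SiH2-:5])CC2)c1>>Fc1cc(F)cc(C2([S:8][SiH3:5])CC2)c1`

`CC(C)(C)C1([S@@H+:8][SiH2-:5])CC1>>CC(C)(C)C1([S:8][SiH3:5])CC1`

Read from left to right, both reactions drawn here are of one class: each is a shift of a hydrogen from sulfur to silicon in the Lewis adduct of a silylene with a single thiol molecule, the second half of the insertion into the S-H bond, computed in the gas phase.

Same in both reactions: a three-membered carbon ring, with one ring carbon carrying two substituents and the other two ring carbons plain methylene units. One of those substituents is the sulfur S8, drawn with a positive charge and three bonds: to the ring carbon, to H8 and to Si5. Si5 is drawn with a negative charge and has two hydrogens of its own besides S8; this is the silylene part of the adduct, and the rest is the thiol. The bond changes are also shared: S8-H8 breaks and Si5-H8 forms in the same step.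

The one thing changed is the second substituent on that ring carbon. In the 3,5-difluorophenyl member it is a benzene ring with two fluorines, both meta to the point of attachment. In the tert-butyl member it is a central carbon with three methyl groups. This group stands on neither reacting atom: the carbon that carries it is next to S8 and keeps all its bonds.

Each product is neutral. S8 has two bonds, to the ring carbon and to Si5, and Si5 carries three hydrogens, the former H8 among them.

A barrier means, for both members, the height above the reactant at its lowest located minimum; each structure is optimised at B3LYP-D3(BJ)/def2-SVP, and the harmonic frequencies are computed on it at the same level; the level and the medium stay the same throughout: B3LYP-D3(BJ)/def2-SVP, in the gas phase; which barrier is the lower is said only for gaps over 1.0 kcal/mol; for the free energies every molecule counts as an ideal gas at 1 atm and 298.15 K.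

In electronic energy the calculation gives 15.2 kcal/mol for the 3,5-difluorophenyl member and 17.5 kcal/mol for the tert-butyl member; between the two lies a gap of 2.3 kcal/mol, the 3,5-difluorophenyl member being the lower.

For the 3,5-difluorophenyl member the barrier in free energy is 12.2 kcal/mol, for the tert-butyl member it is 15.2 kcal/mol, a gap of 3.0 kcal/mol with the 3,5-difluorophenyl member as the lower.

Between electronic energy and free energy the two barriers move by -3.0 kcal/mol (the 3,5-difluorophenyl member) and -2.3 kcal/mol (the tert-butyl member); with its sign, as the tert-butyl member's barrier less the 3,5-difluorophenyl member's, the gap reads +2.3 kcal/mol and then +3.0 kcal/mol: a move of 0.7 kcal/mol.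

Over 123 counted pairs, made of 117 reactions of this class, the sizes of the moves have these medians: 2.3 kcal/mol for a barrier, 0.4 kcal/mol for a gap; for eight of ten gaps the move is 0.9 kcal/mol or less; the order that is called in electronic energy, in 50 pairs, stands in free energy in 41, is turned round in none and is too close to call in 9; this pair is one of those counted.

For a further pair of this class, the gap in electronic energy carries over to free energy as it is, within 0.9 kcal/mol in eight cases of ten; a barrier by itself moves by 2.3 kcal/mol in the median, at least twice as far as a gap (0.4 kcal/mol); what is counted is what the change of the kind of energy does to a pair's gap, not the error of the harmonic treatment.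

Worked on this pair: a move of 0.7 kcal/mol, within the allowance of 0.9 kcal/mol; and the order stands: the lower barrier is the 3,5-difluorophenyl member's in electronic energy and in free energy.

How often such an estimate holds was counted on some computed cases of the class; for further cases it may hold less often.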